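`C[C:5](=[S:4])[O:2][c:7]1ccccc1-c1ccc(Br)cc1>>C[C:5]([S:4][c:7]1ccccc1-c1ccc(Br)cc1)=[O:2]` and `C[C:5](=[S:4])[O:2][c:7]1ccccc1Oc1ccccc1>>C[C:5]([S:4][c:7]1ccccc1Oc1ccccc1)=[O:2]`.

One class holds both reactions shown: taken from left to right as drawn, either one is a 1,3 shift of an aryl group from oxygen to sulfur in O-aryl thiono compounds.

The single change between the two structures is one group on the aromatic ring that migrates: the 4-bromophenyl member carries a 4-bromophenyl group at the place where the phenoxy member carries a phenoxy group. In the 4-bromophenyl member, that group is joined through a carbon of its own six-membered ring, with bromine at the para position of that ring. In the phenoxy member, an ether oxygen links the migrating ring to an unsubstituted phenyl ring. The left-hand side of each reaction holds the migrating ring, attached by its carbon C7 to O2, and O2 is bonded to the thiocarbonyl carbon C5, which bears a methyl group and S4. The right-hand side of each reaction is an isomer of the left-hand side: the ring is attached through S4 to C5, now a carbonyl carbon. For both members, C7-S4 is the new bond and C7-O2 is lost. O2-C5 rises to a double bond, and C5-S4 drops to a single bond. On the left-hand side, the changed group stands on the ring carbon next to C7, the atom that bears O2. On the right-hand side, it stands on the ring carbon next to C7, the atom that now bears S4.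

Reactants and products keep their gas-phase structures, and the solvent model is applied to these in a single-point calculation; for both members the reaction energy is taken between the reactant and the product, each at its lowest located minimum, right-hand side less left-hand side; reaction energies are ranked with their signs, the more negative being the lower, and not ranked at 1.0 kcal/mol or less apart; the four reaction energies are electronic energies, computed at B3LYP-D3(BJ)/def2-SVP.

The 4-bromophenyl member's reaction energy in the gas phase amounts to -10.1 kcal/mol, the phenoxy member's to -11.9 kcal/mol: the phenoxy member is lower in reaction energy by 1.8 kcal/mol.

Taken in a conductor-like polarizable continuum model of toluene, the reaction energy is -10.3 kcal/mol in the 4-bromophenyl member's case and -12.2 kcal/mol in the phenoxy member's; the difference comes to 1.9 kcal/mol, and the lower value belongs to the phenoxy member.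

The difference, the phenoxy member's reaction energy less the 4-bromophenyl member's, is itself a reaction energy: that of a formal exchange, the phenoxy member's reaction run forwards and the 4-bromophenyl member's run backwards.

On going from the gas phase to the conductor-like model of toluene the reaction energy of the 4-bromophenyl member shifts by -0.2 kcal/mol, the one of the phenoxy member by -0.3 kcal/mol: the difference goes from -1.8 kcal/mol to -1.9 kcal/mol, a change of 0.1 kcal/mol.

For this class the count runs over 160 pairs, which draw on 145 reactions: a reaction energy shifts by 0.3 kcal/mol in the median, a difference by 0.1 kcal/mol (sizes only); eight in ten differences change by 0.3 kcal/mol at most; a lower member is named in the gas phase in 60 pairs; in the conductor-like model of toluene that member stays lower in 53, gives way in none, and the call is too close in 7; the pairs counted for the class include this pair.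

Given a further pair from this class, estimate the difference in the conductor-like model of toluene by the one in the gas phase; eight times out of ten the two lie within 0.3 kcal/mol; of the 60 ranked pairs the ranking survives in 53; for a single reaction energy the median shift is 0.3 kcal/mol: at least twice a difference's 0.1 kcal/mol; whether the continuum model is right in itself, these counts do not say.

Carried over unchanged, this pair's difference would be off by 0.1 kcal/mol, within the 0.3 kcal/mol allowed; in the gas phase as in the conductor-like model of toluene, the lower reaction energy belongs to the phenoxy member.

How often such an estimate holds was counted on some computed cases of the class; for further cases it may hold less often.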